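`CO[C:5]([N-:1][N+:3]#[C:10]C)=[C:8](C)[CH3:6]`

How high is the barrier of this hydrogen shift, and how much does that number depend on the level of theory applied to fixed structures?

Reading the reactant along its chain: C10 carries a methyl group and is triply bonded to N3, which bears the positive charge. N3 is joined to N1, which bears the negative charge, and N1 is joined to C5. C5 carries a methoxy group and is doubly bonded to C8. C8 carries two methyl groups, and one of them, C6, bears H6. The reaction as drawn is `CO[C:5]([N-:1][N+:3]#[C:10]C)=[C:8](C)[CH3:6]>>CO/[C:5](=[N:1]/[N:3]=[CH:10]/C)[C:8](C)=[CH2:6]`.

The step drawn here, read from left to right, is a [1,6] shift of hydrogen from a methyl group, cis to the dipole on the far carbon of the vinyl group, to the nitrile carbon of an N-vinyl nitrile imine, giving an azine. This shift is one of two rival steps of this nitrile imine, and this calculation does not show it to beat the other, ring closure to a 4H-pyrazole; with an alkoxy group on its inner carbon the product has an azine's skeleton, but strictly it is a hydrazonate ester.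

The drawing demands two changes at the hydrogen: H6-C6 breaks and H6-C10 forms. The chain between those carbons runs through C8, C5, N1 and N3, six atoms counting both ends, and its bonds change as well: C6-C8 rises to a double bond, C8-C5 drops to a single bond, C5-N1 rises to a double bond and N3-C10 drops from a triple to a double bond.

Three questions are open. How high does the saddle point of this shift stand above the reactant? How far does that height move when the energy is recalculated on the same structures? And where does the step end?

The answer needs a convention: unless something else is named, barriers are counted from the reactant at its lowest located minimum and given in electronic energy, in the gas phase, at ωB97M-V/def2-TZVP//B3LYP-D3(BJ)/def2-SVP. The shift of H6 from C6 to C10 has a 23.3 kcal/mol barrier at ωB97M-V/def2-TZVP//B3LYP-D3(BJ)/def2-SVP in the gas phase, in electronic energy, above the reactant at its lowest located minimum.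

The same saddle point carries several numbers, all correct, once the level changes. Level after level on the same structures (the saddle point and the minima on both sides, from B3LYP-D3(BJ)/def2-SVP), the barrier in electronic energy above the reactant at its lowest located minimum in the gas phase reads 20.6 kcal/mol at B3LYP-D3(BJ)/def2-SVP, 20.1 kcal/mol at B3LYP-D3(BJ)/6-31G(d), 23.5 kcal/mol at M06-2X/6-31G(d), 25.3 kcal/mol at M06-2X/def2-TZVP and 23.3 kcal/mol at ωB97M-V/def2-TZVP.

Each of the other levels can now be compared with the level that produced the geometries. The comparison on the same functional comes first. In electronic energy in the gas phase, the change from B3LYP-D3(BJ)/def2-SVP to B3LYP-D3(BJ)/6-31G(d)//B3LYP-D3(BJ)/def2-SVP moves the barrier, counted from the reactant at its lowest located minimum, by 0.5 kcal/mol: the two values count as about the same.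

The next two comparisons move to another functional, with one basis set and then with another. In electronic energy in the gas phase, the change from B3LYP-D3(BJ)/def2-SVP to M06-2X/6-31G(d)//B3LYP-D3(BJ)/def2-SVP raises the barrier, counted from the reactant at its lowest located minimum, by 2.9 kcal/mol. In electronic energy in the gas phase, the change from B3LYP-D3(BJ)/def2-SVP to M06-2X/def2-TZVP//B3LYP-D3(BJ)/def2-SVP raises the barrier, counted from the reactant at its lowest located minimum, by 4.7 kcal/mol.

What remains is the energy of the product against the reactant. The path shows a -31.0 kcal/mol reaction energy at B3LYP-D3(BJ)/def2-SVP in the gas phase, in electronic energy, between the minima at the two ends of the path. The step has a -36.7 kcal/mol reaction energy at ωB97M-V/def2-TZVP//B3LYP-D3(BJ)/def2-SVP in the gas phase, in electronic energy, between the minima at the two ends of the path.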